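In the reactant `C/[C:4](O)=[C:1](/O)[C@H:5](O)[CH:3]=O` the carbon C4 carries a methyl group and a hydroxyl group and is joined by a double bond to C1, which bears a hydroxyl group of its own. C1 is linked in turn to C5, a carbon with a hydroxyl group, a hydrogen and the formyl carbon C3. In the product `C[C@@:4](O)([CH:3]=O)/[C:1](O)=[CH:5]\O` the formyl group sits on C4, beside the methyl and the hydroxyl group.

Which bonds have to change? C4-C3 forms and C5-C3 breaks. C1-C4 drops to a single bond, and C5-C1 rises to a double bond. The formyl carbon moves from one end of a chain of three carbons to the other end, and the reacting atoms C3, C4, C1 and C5 form a ring of four atoms at the transition state.

What would one expect from the structures alone? The forecaster reasoned that a transfer through so tight a ring should be costly, and it reasoned that the overlap for making and breaking two carbon-carbon bonds at one carbonyl carbon would be poor. It thought that the barrier should therefore lie above that of an ordinary polar addition but below that of a plain homolysis. The forecaster pictured the enol carbon C4 attacking the formyl carbon, so it expected the new bond to change before the old one. The forecaster judged the step to be about thermoneutral, so the transition state should sit midway. It also expected a single smooth passage with no pause at an intermediate.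

Two conventions are needed for the walk along the path. On energies, unless something else is named, an energy here is an electronic energy at B3LYP-D3(BJ)/def2-SVP in the gas phase, and a barrier is counted from the minimum at the reactant end of the path. On bonding, the bond orders are of Wiberg's kind, in the IAO basis.

Where does the formyl carbon stand at the top of the path? The thing to look at is its distance to each of its two partners: at 47% of the stretch of the path in which the bonds change the electronic energy at B3LYP-D3(BJ)/def2-SVP in the gas phase is 49.4 kcal/mol above the minimum at the reactant end of the path, with C4-C3 at 1.85 Å (bond order 0.54), C5-C3 at 1.87 Å (0.55). In the calculation, the transition state lies at 47% of the stretch of the path in which the bonds change. As to its position, the blind forecast that the transition state would be central holds: judged by how far the bond changes have come, the transition state is central.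

How high is the top? The path's own level yields a barrier of 49.4 kcal/mol in electronic energy above the minimum at the reactant end of the path at B3LYP-D3(BJ)/def2-SVP in the gas phase. A single-point energy on the same geometries gives a barrier of 50.9 kcal/mol in electronic energy above the minimum at the reactant end of the path at ωB97M-V/def2-TZVP//B3LYP-D3(BJ)/def2-SVP in the gas phase. On the height, the blind forecast of 40.0 kcal/mol for the barrier in electronic energy above the minimum at the reactant end of the path at B3LYP-D3(BJ)/def2-SVP in the gas phase lies 9.4 kcal/mol under the calculated value.

Do the two bonds to C3 change one after the other? C4-C3 is half changed at 44% of the stretch of the path in which the bonds change, and C5-C3 is half changed at 51% of that stretch. Concerning the sequence, the blind forecast that C4-C3 would change before C5-C3 along the path has the numbers leaning its way: they put C4-C3 ahead, though not by enough on every measure for a firm call.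

Does the path rest anywhere between its two ends? The forecast that the path would run in one stage holds: the path runs in one stage.

What remains is the product end, where the formyl carbon is to be looked for at C4 and the old link to C5 is to be checked: at 98% of the stretch of the path in which the bonds change the electronic energy at B3LYP-D3(BJ)/def2-SVP in the gas phase is 14.9 kcal/mol above the minimum at the reactant end of the path, with C4-C3 at 1.54 Å (bond order 0.91), C5-C3 at 2.52 Å (0.09).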